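The question is what barrier this step has in two kinds of calculation, whether it goes with its class, and what allowance belongs to a next step of that class. In `[H]/N=C/[N+:3](C)([O-:8])[CH:9]=C>>[H]/N=C/[N:3](C)[O:8][CH:9]=C`, the reactant carries a formal positive charge on N3 and a formal negative charge on the neighbouring O8, and N3 bears four groups: a methyl group, an iminomethyl group whose nitrogen holds a hydrogen, O8 itself, and the vinyl group attached through C9. This step is classed by the bonds that change in it: a carbon-oxygen bond forms and a carbon-nitrogen bond breaks; the other members are steps that start from one molecule, taken from a public data set and computed anew, that share this pattern. Of a structure only the changing bonds, and which of them have an atom in common, decide on membership; 10 non-hydrogen atoms is the largest member's size. The reactant is a single molecule, neutral overall, with its two formal charges on adjacent atoms. C9 is the inner carbon of the vinyl group: it holds one hydrogen and a double bond to the terminal methylene carbon, and its remaining link runs to N3. O8 has N3 as its one neighbour. In this step C9-O8 forms and N3-C9 breaks, so the vinyl group passes from nitrogen to oxygen, attached through the same carbon, C9. New in the product is the link between oxygen and vinyl carbon: O8 now bears C9, and N3 keeps the methyl and iminomethyl groups as a formally uncharged nitrogen. Both barriers are electronic energies in the gas phase, counted from the minimum at the reactant end of the path, on geometries from B3LYP-D3(BJ)/def2-SVP. This step's barrier is 29.4 kcal/mol at B3LYP-D3(BJ)/def2-SVP and 31.1 kcal/mol at ωB97M-V/def2-TZVP: it moves by +1.7 kcal/mol. The 145 steps of its class computed alike show +0.6 kcal/mol in the median for that change, eight of ten between -2.4 kcal/mol and +2.8 kcal/mol: this step lies inside that span. The class's median move, +0.6 kcal/mol, is smaller than the allowance, so it is the allowance that counts; the barrier at ωB97M-V/def2-TZVP of a next step computed alike is estimated by its barrier at B3LYP-D3(BJ)/def2-SVP with the class's median added, give or take 3.0 kcal/mol: eight of ten or more of the counted steps lay inside. Taken as it is, this step's barrier at B3LYP-D3(BJ)/def2-SVP misses the one at ωB97M-V/def2-TZVP by 1.7 kcal/mol; the class's median added gives a sum of 30.0 kcal/mol, 1.1 kcal/mol away: within the allowance. The 145 steps counted include this step.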